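Look at what sits on the reacting atoms in `c1ccc([C:1]#[N+:8][S-:5])cc1.C[C:9](CC#N)=[CH2:4]>>C[C@:9]1(CC#N)[S:5][N:8]=[C:1](c2ccccc2)[CH2:4]1`. On one side you have C1, which carries a phenyl ring and is joined to N8, and N8 in turn is joined to S5. N8 is drawn with a positive formal charge and S5 with a negative one. On the other side you have an alkene: C4 is a methylene end, and C9 carries a methyl group and the group that we are going to vary.

What has to happen? Two bonds form, C1-C4 and S5-C9, while C1-N8 drops from a triple to a double bond and C4-C9 drops to a single bond. The product as drawn holds a five-membered ring. Go round it and you meet C9, S5, N8, C1 and C4. All of this is shared by the six members, and so are the phenyl group on C1 and the methyl group on C9.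

What differs, then? Only the second group on C9, and that is an atom which takes up a new bond. You can sort the alkenes by what stands on it. In `[CH2:4]=[C:9](C)CC#N` and `[CH2:4]=[C:9](C)COC` a methylene carbon stands on C9, and behind it comes the cyano group or the methoxy oxygen. In `[CH2:4]=[C:9](C)OCC`, the ethoxy member, an oxygen atom is bonded directly to C9. The alkenes `[CH2:4]=[C:9](C)c1ccco1`, `[CH2:4]=[C:9](C)C1CC1` and `[CH2:4]=[C:9](C)c1ncco1` carry a ring on C9. The cyclopropyl group is a three-membered carbon ring, while the 2-furyl and oxazol-2-yl groups are five-membered rings with oxygen in them, and the oxazol-2-yl ring holds a nitrogen atom as well.

How high is the barrier for each of these? Now you need energies: what follows is electronic energy at ωB97M-V/def2-TZVP on geometries from B3LYP-D3(BJ)/def2-SVP in the gas phase, with each barrier counted from the separated molecules, wherever nothing else is named. Take a first pair: the barrier in electronic energy above the separated molecules at ωB97M-V/def2-TZVP//B3LYP-D3(BJ)/def2-SVP in the gas phase for the cyanomethyl member, 10.4 kcal/mol, and that for the 2-furyl member, 11.3 kcal/mol, are about the same. Next comes a 10.4 kcal/mol barrier in electronic energy above the separated molecules at ωB97M-V/def2-TZVP//B3LYP-D3(BJ)/def2-SVP in the gas phase for the methoxymethyl member. And with an oxygen atom bonded directly to C9? The highest barrier in electronic energy above the separated molecules at ωB97M-V/def2-TZVP//B3LYP-D3(BJ)/def2-SVP in the gas phase in the series is 13.1 kcal/mol, for the ethoxy member. The remaining pair stands side by side as well: the barrier in electronic energy above the separated molecules at ωB97M-V/def2-TZVP//B3LYP-D3(BJ)/def2-SVP in the gas phase for the cyclopropyl member, 10.5 kcal/mol, and that for the oxazol-2-yl member, 9.5 kcal/mol, are about the same. Across all six you get a range of 3.6 kcal/mol between the lowest and the highest value of the barrier in electronic energy above the separated molecules at ωB97M-V/def2-TZVP//B3LYP-D3(BJ)/def2-SVP in the gas phase in the series.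

Which other quantity changes from member to member? Does the reaction energy go along with the barrier here? In rising order of the reaction energy in electronic energy between the separate, relaxed molecules of the two sides at ωB97M-V/def2-TZVP//B3LYP-D3(BJ)/def2-SVP in the gas phase: the methoxymethyl member, -53.2 kcal/mol; the cyanomethyl member, -52.1 kcal/mol, and the cyclopropyl member, -52.0 kcal/mol, about the same; the ethoxy member, -48.5 kcal/mol, and the oxazol-2-yl member, -48.3 kcal/mol, and the 2-furyl member, -47.7 kcal/mol, about the same. Put the two quantities side by side, and across the series the barrier in electronic energy above the separated molecules at ωB97M-V/def2-TZVP//B3LYP-D3(BJ)/def2-SVP in the gas phase shows no usable straight-line relation with the reaction energy in electronic energy between the separate, relaxed molecules of the two sides at ωB97M-V/def2-TZVP//B3LYP-D3(BJ)/def2-SVP in the gas phase.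

Now leave the energies and turn to the bonds. By bond order is meant the Wiberg bond order in the IAO basis, at B3LYP-D3(BJ)/def2-SVP. Where on the path does the saddle point stand? The transition state is early in all six members. Look at the two forming bonds in one of the members with a methylene carbon on C9: C1-C4 stands at 29% of its change in bond order at the transition state of the cyanomethyl member, and S5-C9 stands at 24% of its change in bond order. Then take the member with oxygen on C9: C1-C4 stands at 33% of its change in bond order at the transition state of the ethoxy member, and S5-C9 stands at 18% of its change in bond order.

A last question for you: how evenly do the bonds change? Each member has its own value here. Among the first three you find a synchronicity of 0.90 at the transition state of the cyanomethyl member, a synchronicity of 0.74 at the transition state of the 2-furyl member and a synchronicity of 0.89 at the transition state of the methoxymethyl member. The other three carry a synchronicity of 0.70 at the transition state of the ethoxy member, a synchronicity of 0.84 at the transition state of the cyclopropyl member and a synchronicity of 0.77 at the transition state of the oxazol-2-yl member.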